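A forecaster shown only the drawn structures, the bonds that change, the level and the medium had no number of the calculation to go on. The reaction it saw was this: `S(=O)(c1ccc(cc1)NCc1cccc(OC)c1O)(Nc1cn[cH:1][cH:4][c:5]1N1CCNCC1)=O.[CH3:2]>>N1([C:5]2[C@@H:4]([CH:1]=NC=C2NS(=O)(=O)c2ccc(cc2)NCc2c(c(OC)ccc2)O)[CH3:2])CCNCC1`. What happens here is an addition of a small carbon radical to a ring carbon of a six-membered aromatic ring. In the substrate, C4 is a ring carbon bearing one hydrogen, with C1 and C5 as its ring neighbours, and C5 carries a nitrogen of the piperazine ring. C2 is the carbon of the methyl radical. One bond forms as drawn, C4-C2. In the drawn product, C4 carries C2 and its hydrogen, C4-C5 and C1-C4 drop to single bonds, and C5 is the radical carbon.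

The forecaster began with what methyl addition to a simple aromatic ring should typically cost. It reasoned that a strong sigma bond would be gained while aromatic character would fade only gradually. It pictured a delocalised radical spread over C5 and the ring positions conjugated with it. It expected the lone pair of the piperazine nitrogen to stabilise the spin on C5. A twisted amino group would pass on only part of that help at an early transition state. The forecaster thought that the position beta to the ring nitrogen would gain little from the electron-poor ring. The forecaster argued that weak attraction to the large molecule might bring the saddle point down slightly. It expected an exothermic step to have an early transition state. The forecaster concluded with an estimate of the barrier, and it expected C4-C2 to be long at the saddle point.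

The zero is the separated molecules, with gas-phase electronic energy. The neural network potential OrbMol v2 gave both energies and geometries. The energy balance of the step comes to a reaction energy of -13.1 kcal/mol between the separate, relaxed molecules of both sides. The methyl radical meets a barrier of 11.3 kcal/mol, and the blind forecast of 7.5 kcal/mol for the barrier lay 3.8 kcal/mol too low. The path started from one starting conformer.

Around C4, the ring shows C1-C4 of length 1.38 Å at the path's start, a C1-C4 distance of 1.42 Å at the saddle and a C1-C4 distance of 1.50 Å at the end of the path. The other ring bond at this carbon has C4-C5 measuring 1.39 Å in the path's first minimum, a C4-C5 distance of 1.41 Å at the saddle point and a C4-C5 distance of 1.50 Å at the product end of the path. The new bond appears in the product with C4-C2 at 1.55 Å in the path's last minimum, and the saddle point has C4-C2 measuring 2.17 Å in the transition state. The guess of 2.30 Å for C4-C2 ended up 0.13 Å too long. The potential mimics ωB97M-V/def2-TZVPD. One shift fitted to DFT on like steps raised the energy of the separated reactants by four tenths of a kcal/mol.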